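Which groups sit on the reacting atoms of `[CH2:3]=[NH+:8][CH2-:7].CCO[C:5]1=[CH:1]CCC1>>CCO[C@@:5]12CCC[C@@H:1]1[CH2:7][NH:8][CH2:3]2`? C5 carries an ethoxy group and C1 a hydrogen, and both belong to a ring of five carbons. C3 and C7 are methylene ends flanking N8, which bears a hydrogen and a formal positive charge, while C7 bears the formal negative charge. Which bonds must change? C3-C5 and C7-C1 form, while C3-N8 and C5-C1 drop to single bonds.

As drawn, from left to right, this step is a 1,3-dipolar cycloaddition of an azomethine ylide to an alkene. The ring that holds the reacting double bond sits under the dipole's middle atom, and the group on that ring's reacting carbon points away from that atom.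

How high should the barrier be? The forecaster reasoned that the dipole would be highly reactive. The ethoxy group should push density into the double bond and raise the empty orbital that the dipole must attack. The forecaster argued that three substituents on that double bond would push the barrier up. It reasoned that the ring would have to pucker as the two alkene carbons turn tetrahedral. The forecaster judged that the dipole's reactivity would still outweigh these effects. And how much energy should the step release? The forecaster expected a strong release because a dipole and a pi bond would give way to two sigma bonds and a neutral amine. It expected the new fused rings and the quaternary carbon to trim that release slightly.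

A number means nothing until its terms are fixed. Here the level is ωB97M-V/def2-TZVP//B3LYP-D3(BJ)/def2-SVP in the gas phase, energies are told in electronic energy and a barrier is measured from the separated molecules, save where something else is named. The calculation gives a 9.5 kcal/mol barrier in electronic energy above the separated molecules at ωB97M-V/def2-TZVP//B3LYP-D3(BJ)/def2-SVP in the gas phase. For the height of this saddle point, the blind forecast of 8.0 kcal/mol for the barrier in electronic energy above the separated molecules at ωB97M-V/def2-TZVP//B3LYP-D3(BJ)/def2-SVP in the gas phase lies 1.5 kcal/mol under the calculated value and counts as a hit.

But is that the barrier a reader should quote? Zero-point energy is the vibrational energy that a molecule retains even in its lowest state. Counting it yields an 11.0 kcal/mol barrier in electronic energy with zero-point energy above the separated molecules at ωB97M-V/def2-TZVP//B3LYP-D3(BJ)/def2-SVP in the gas phase. Enthalpy brings a 10.2 kcal/mol barrier in enthalpy above the separated molecules at ωB97M-V/def2-TZVP//B3LYP-D3(BJ)/def2-SVP in the gas phase. Free energy is the next question, and the answer is a 22.8 kcal/mol barrier in free energy (harmonic, 1 atm) above the separated molecules at ωB97M-V/def2-TZVP//B3LYP-D3(BJ)/def2-SVP in the gas phase. What happens if the low modes are handled differently? That treatment gives a 23.3 kcal/mol barrier in free energy (low modes after Grimme, 1 atm) above the separated molecules at ωB97M-V/def2-TZVP//B3LYP-D3(BJ)/def2-SVP in the gas phase. And the standard state? Changing it gives a 20.9 kcal/mol barrier in free energy (harmonic, 1 M) above the separated molecules at ωB97M-V/def2-TZVP//B3LYP-D3(BJ)/def2-SVP in the gas phase. Both changes at once give a 21.4 kcal/mol barrier in free energy (low modes after Grimme, 1 M) above the separated molecules at ωB97M-V/def2-TZVP//B3LYP-D3(BJ)/def2-SVP in the gas phase.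

Does the method matter, with the geometries left alone? With the saddle point and the minima on both sides kept as optimised at B3LYP-D3(BJ)/def2-SVP, the barrier in electronic energy above the separated molecules in the gas phase comes to 6.9 kcal/mol at B3LYP-D3(BJ)/def2-SVP, 9.9 kcal/mol at B3LYP-D3(BJ)/def2-TZVP, 8.0 kcal/mol at M06-2X/6-311+G(d,p), 9.8 kcal/mol at M06-2X/def2-TZVP and 9.5 kcal/mol at ωB97M-V/def2-TZVP. Each comparison can be checked on its own. First, in electronic energy in the gas phase, the change from B3LYP-D3(BJ)/def2-SVP to B3LYP-D3(BJ)/def2-TZVP//B3LYP-D3(BJ)/def2-SVP raises the barrier, counted from the separated molecules, by 3.0 kcal/mol. Next, in electronic energy in the gas phase, the change from B3LYP-D3(BJ)/def2-SVP to M06-2X/6-311+G(d,p)//B3LYP-D3(BJ)/def2-SVP raises the barrier, counted from the separated molecules, by 1.1 kcal/mol. Finally, in electronic energy in the gas phase, the change from B3LYP-D3(BJ)/def2-SVP to M06-2X/def2-TZVP//B3LYP-D3(BJ)/def2-SVP raises the barrier, counted from the separated molecules, by 2.9 kcal/mol.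

What remains to be asked is what a surrounding continuum does. Going from the gas phase to a conductor-like polarizable continuum model of acetonitrile at B3LYP-D3(BJ)/def2-SVP, in electronic energy, raises the barrier, counted from the separated molecules, by 1.6 kcal/mol. With the second model, going from the gas phase to the SMD (solvation model based on density) continuum model of acetonitrile at B3LYP-D3(BJ)/def2-SVP, in electronic energy, raises the barrier, counted from the separated molecules, by 2.0 kcal/mol. Turning to the other medium, going from the gas phase to a conductor-like polarizable continuum model of toluene at B3LYP-D3(BJ)/def2-SVP, in electronic energy, moves the barrier, counted from the separated molecules, by 1.0 kcal/mol: the two values count as about the same. There, too, a second model is available: going from the gas phase to the SMD (solvation model based on density) continuum model of toluene at B3LYP-D3(BJ)/def2-SVP, in electronic energy, raises the barrier, counted from the separated molecules, by 1.5 kcal/mol.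

Where does the step lead? The step shows a reaction energy that comes to -64.7 kcal/mol in electronic energy between the minima at the two ends of the path at ωB97M-V/def2-TZVP//B3LYP-D3(BJ)/def2-SVP in the gas phase. It also shows a reaction energy that comes to -56.0 kcal/mol in electronic energy between the minima at the two ends of the path at B3LYP-D3(BJ)/def2-SVP in the gas phase. The calculation also holds a reaction energy that comes to -70.2 kcal/mol in electronic energy between the separate, relaxed molecules of the two sides at ωB97M-V/def2-TZVP//B3LYP-D3(BJ)/def2-SVP in the gas phase. The blind forecast of -54.0 kcal/mol for the reaction energy in electronic energy between the separate, relaxed molecules of the two sides at ωB97M-V/def2-TZVP//B3LYP-D3(BJ)/def2-SVP in the gas phase lies 16.2 kcal/mol over the calculated value.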